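Which bonds have to be made and broken in `C/[CH:7]=[CH:2]/[CH2:8][Si:5](F)(F)F>>C[C@H:7]([CH:2]=[CH2:8])[Si:5](F)(F)F`?

One bond has to be made, Si5-C7, and one has to be broken, Si5-C8.

As drawn, from left to right, this step is a 1,3-silyl shift of an allylsilane.

Take the reactant atom by atom. It is an open chain of four carbons: a methyl group, then C7, C2 and C8. C7 and C2 share the double bond, and each of them carries one hydrogen. The methyl group on C7 and the C8 carbon on C2 stand trans across that double bond, as drawn. C8 is a methylene carbon: it carries two hydrogens, and its other two bonds go to C2 and to silicon. Si5 carries three fluorines, and its fourth bond is the one to C8. C2 stands between the two ends of the change, and it is bonded to both C7 and C8 on each side of the arrow.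

Now the carbon chain. Si5-C8 is lost and Si5-C7 forms. C8-C2 rises to a double bond. C2-C7 drops to a single bond. No carbon-carbon bond forms or breaks in the drawing. The three fluorines stay on Si5, the methyl group stays on C7, and each hydrogen stays on its carbon.

The product, `[CH2:8]=[CH:2][C@@H:7](C)[Si:5](F)(F)F`, is new in two places: the double bond lies between C2 and C8, with C8 as a methylene end, and C7 bears four different groups, namely the methyl group, a hydrogen, the vinyl group and the trifluorosilyl group, with one configuration drawn at that carbon.

Counted from the reactant at its lowest located minimum; in this class one molecule passes through the saddle point; all at B3LYP-D3(BJ)/def2-SVP in the gas phase, the geometries and harmonic frequencies too.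

Added here is the change in zero-point energy, the energy that a molecule's vibrations keep even at absolute zero.

In electronic energy 47.1 kcal/mol, with zero-point energy 46.5 kcal/mol: this reaction's correction comes to -0.6 kcal/mol.

In the 145 reactions counted for this class the median correction is -1.1 kcal/mol, four in five from -1.3 kcal/mol to -0.9 kcal/mol.

A margin of 0.2 kcal/mol around the electronic barrier less 1.1 kcal/mol took in at least four in five of these reactions: keep it for a further reaction.

47.1 kcal/mol less 1.1 kcal/mol leaves 46.0 kcal/mol; computed: 46.5 kcal/mol; the gap, 0.5 kcal/mol, lies outside the margin.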